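`C[N:4]1[C:5](=O)[CH:7](C)[C:3]1=O`

Four atoms carry everything that happens here: N4, C5, C7 and C3, and at the saddle point the reacting atoms form a ring of four. The starting molecule `C[N:4]1[C:5](=O)[CH:7](C)[C:3]1=O` has N4 bonded to both carbonyl carbons, C5 and C3, and C7, which bears a methyl group, bonded to the same two carbons. The products are `C[CH:7]=[C:5]=O` and `C[N:4]=[C:3]=O`. To get from one side to the other, C7-C3 breaks and N4-C5 breaks. In the drawn products C7-C5 rises to a double bond, and N4-C3 rises to a double bond as well. The whole step reads `C[N:4]1[C:5](=O)[CH:7](C)[C:3]1=O>>C[CH:7]=[C:5]=O.C[N:4]=[C:3]=O`.

What has to be known before any height is quoted? The convention, to begin with: energies are given in electronic energy at B3LYP-D3(BJ)/def2-SVP in the gas phase, unless something else is named, and a barrier is counted from the minimum at the reactant end of the path. The saddle point and the minima on both sides were optimised at that level, and every other level is a single point on those same structures.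

How high is the climb at the geometry's own level? The optimisation yields a barrier in electronic energy above the minimum at the reactant end of the path at B3LYP-D3(BJ)/def2-SVP in the gas phase that comes to 52.4 kcal/mol. And where does the path end? The two fragments lie at a 30.1 kcal/mol reaction energy in electronic energy between the minima at the two ends of the path at B3LYP-D3(BJ)/def2-SVP in the gas phase.

How far does the number move once the level changes? Take the same functional name without its correction term. In that case going from B3LYP-D3(BJ)/def2-SVP to B3LYP/def2-SVP//B3LYP-D3(BJ)/def2-SVP, in electronic energy in the gas phase, moves the barrier, counted from the minimum at the reactant end of the path, by 0.0 kcal/mol, which counts as about the same. The product side at this level comes out as a 28.0 kcal/mol reaction energy in electronic energy between the minima at the two ends of the path at B3LYP/def2-SVP//B3LYP-D3(BJ)/def2-SVP in the gas phase.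

What does the next level on the list say? Here going from B3LYP-D3(BJ)/def2-SVP to M06-2X/def2-TZVP//B3LYP-D3(BJ)/def2-SVP, in electronic energy in the gas phase, raises the barrier, counted from the minimum at the reactant end of the path, by 1.7 kcal/mol. Its single points on the two minima leave a 28.4 kcal/mol reaction energy in electronic energy between the minima at the two ends of the path at M06-2X/def2-TZVP//B3LYP-D3(BJ)/def2-SVP in the gas phase.

One level remains to be asked. For it, going from B3LYP-D3(BJ)/def2-SVP to ωB97M-V/def2-TZVP//B3LYP-D3(BJ)/def2-SVP, in electronic energy in the gas phase, raises the barrier, counted from the minimum at the reactant end of the path, by 3.5 kcal/mol. The end of the path stands there at a 31.4 kcal/mol reaction energy in electronic energy between the minima at the two ends of the path at ωB97M-V/def2-TZVP//B3LYP-D3(BJ)/def2-SVP in the gas phase.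

Which barrier, then, belongs to which name? Set side by side, the barrier in electronic energy above the minimum at the reactant end of the path in the gas phase, always with the saddle point and the minima on both sides as optimised at B3LYP-D3(BJ)/def2-SVP, comes to 52.4 kcal/mol at B3LYP-D3(BJ)/def2-SVP, 52.4 kcal/mol at B3LYP/def2-SVP, 54.1 kcal/mol at M06-2X/def2-TZVP and 55.9 kcal/mol at ωB97M-V/def2-TZVP.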